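`C[C:8](N)(/[N:5]=[CH:3]\[N:6]=[CH2:1])[CH3:4]`

As drawn, C8 carries four groups: an unlabelled methyl group, the amino group, the methyl group C4 and N5. N5 is double-bonded to C3, C3 is joined to N6, and N6 is double-bonded to the methylene carbon C1. The reaction is `C[C:8](N)(/[N:5]=[CH:3]\[N:6]=[CH2:1])[CH3:4]>>C[C:8](=[NH2+])/[N:5]=[CH:3]\[N:6]([CH2-:1])[CH3:4]`. C4 leaves C8 and ends on N6, so C4-N6 forms and C8-C4 breaks, and C1-N6 drops to a single bond. The right-hand structure has a positive charge on the amino nitrogen, now double-bonded to C8, and a negative charge on C1.

The forecaster reasoned that C4 would leave C8 with its bonding pair. The lone pair of the amino group should then fill the hole at C8. N6 should take up C4 and push its own electron pair onto C1. The forecaster judged that a product with separated charges would lie strongly uphill. It reasoned that the transition state should therefore be late. Breaking a carbon-carbon bond at a quaternary centre should cost a great deal, with only the adjacent amino group to help. The negative charge on C1 should offset the gain from the new bond. The barrier was expected to carry both costs. The forecaster reasoned that C4 had to come essentially free of C8 before it could reach N6. Breaking of C8-C4 should therefore run ahead of the making of C4-N6. A free methyl anion would be less stable than a bridging arrangement, so the path should run in one stage through one transition state.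

For the path itself, unless something else is named, an energy here is an electronic energy at B3LYP-D3(BJ)/def2-SVP in the gas phase, and a barrier is counted from the minimum at the reactant end of the path. The bond orders are of Wiberg's kind, in the IAO basis. The atom to follow is C4, with its bonds to C8 and N6. 2% into the stretch of the path in which the bonds change, the electronic energy at B3LYP-D3(BJ)/def2-SVP in the gas phase stands at 29.7 kcal/mol above the minimum at the reactant end of the path; C4-N6 is 2.51 Å long (bond order 0.02), C8-C4 is 1.83 Å long (0.88). Turning to C8, C4 and N6 once more, 49% into that stretch the energy stands at 64.9 kcal/mol; C4-N6 is 2.25 Å long (bond order 0.30), C8-C4 is 2.47 Å long (0.30). The point at 49% of that stretch is not the path's end: its energy stands 42.8 kcal/mol above the minimum at the product end of the path. The step carries a 22.1 kcal/mol reaction energy in electronic energy between the minima at the two ends of the path at B3LYP-D3(BJ)/def2-SVP in the gas phase.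

Where does the transition state lie? The transition state comes at 53% of the stretch of the path in which the bonds change. The blind forecast that the transition state would be late does not hold: judged by how far the bond changes have come, the transition state is central.

How high does it stand? The path carries a barrier in electronic energy above the minimum at the reactant end of the path at B3LYP-D3(BJ)/def2-SVP in the gas phase that comes to 65.1 kcal/mol. A further calculation gives a barrier in electronic energy above the minimum at the reactant end of the path at ωB97M-V/def2-TZVP//B3LYP-D3(BJ)/def2-SVP in the gas phase that comes to 77.7 kcal/mol. For the height, the blind forecast of 58.0 kcal/mol for the barrier in electronic energy above the minimum at the reactant end of the path at B3LYP-D3(BJ)/def2-SVP in the gas phase lies 7.1 kcal/mol under the calculated value.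

Do the bonds change together or one after the other? C8-C4 is half changed at 38% of the stretch of the path in which the bonds change, and C4-N6 is half changed at 67% of that stretch. At the transition state, C8-C4 is further along than C4-N6. As to the sequence, the blind forecast that C8-C4 would change before C4-N6 along the path holds: along the path C4-N6 lags behind C8-C4. The forecast that the path would run in one stage holds: the path has a single stage.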